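Which groups sit on the reacting atoms of `C1COC(/[CH:1]=[S+:9]/[O-:5])O1.CC(=O)[C:2]#[CH:6]>>CC(=O)[C:2]1=[CH:6][O:5][S:9][C@H:1]1C1OCCO1`? C1 carries one hydrogen and the ring carbon of a dioxolane, the carbon that stands between that ring's two oxygens. C1 is double-bonded to S9, and S9 is bonded to O5. As drawn, S9 has a formal plus charge and O5 a formal minus charge. The partner `[CH:6]#[C:2]C(C)=O` is a terminal alkyne: C6 carries a hydrogen, and C2 carries an acetyl group, whose carbonyl carbon is bonded to C2 and to a methyl group.

Which atoms become bonded? C1, S9 and O5 form a chain of three atoms, with C1 and O5 at its ends, and the alkyne offers the pair C2 and C6. The product `CC(=O)[C:2]1=[CH:6][O:5][S:9][C@H:1]1C1OCCO1` shows which end meets which carbon. C1 is bonded to C2, the carbon with the acetyl group, and O5 is bonded to C6, the carbon with the hydrogen.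

What does the product ring contain? It has five atoms: C1, C2, C6, O5 and S9. C2 and C6 are joined by a double bond, with the acetyl group on C2 and the hydrogen on C6. S9 has a single bond to C1 and a single bond to O5, and in the product as drawn neither S9 nor O5 bears a formal charge. C1 keeps its hydrogen and its dioxolane ring and is a stereocentre in the product as drawn.

How high is the saddle point that leads there? Both new bonds belong to the same step, and at its saddle point the reacting atoms form a ring of five atoms. Energies are electronic, at B3LYP-D3(BJ)/def2-SVP; the barrier is counted from the complex of the two partners; each number in a solvent rests on single points at the gas-phase geometries and is set against the gas phase; 0.5 kcal/mol or less counts as about the same. The calculation gives this step a barrier of 14.4 kcal/mol in the gas phase.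

In the conductor-like model acetonitrile raises the barrier by 0.6 kcal/mol and toluene raises it by 0.3 kcal/mol: the second counts as about the same as in the gas phase. In SMD acetonitrile raises the barrier by 0.2 kcal/mol and toluene leaves it unchanged to the tenth of a kcal/mol: both count as about the same as in the gas phase. The conductor-like model and SMD lie within 0.5 kcal/mol of each other in the barrier, for each solvent.

Which atoms take part in the change of bonds? By charge is meant the IAO charge. The labelled atoms are C1, S9 and O5 of the sulfur partner and C2 and C6 of the alkyne: C1-C2 forms, O5-C6 forms, C1-S9 drops to a single bond, and C2-C6 drops to a double bond. Signs aside, the labelled atoms bear 0.49 e less charge at the transition state than at the reactant end of the path. In every 100 steps computed alike whose labelled atoms bear over 0.10 e less charge, signs aside, at the transition state, acetonitrile in the conductor-like model lowers the barrier in 31, raises it in 33 and leaves it about the same in 36: this step belongs to the 33 with the higher barrier; in SMD acetonitrile leaves this step's barrier about the same. Oxidised sulfur needs a larger basis than def2-SVP. B3LYP-D3(BJ)/def2-SVP puts this step's gas-phase barrier too low: on the same geometries ωB97M-V/def2-TZVP gives 22.3 kcal/mol.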